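Which bonds have to be made and broken in `COc1ccccc1[C:2]#[N+:4][N-:9][C:3](OC)=[CH2:7]>>COc1ccccc1[C:2]1=[N:4][N:9]=[C:3](OC)[CH2:7]1`? One new bond forms, C2-C7, and it joins the carbon that carries the aryl ring to the methylene end of the chain. No bond breaks. The drawing also changes around that new bond: N9-C3 rises to a double bond, C3-C7 drops to a single bond, and C2-N4 is drawn triple on the left and double on the right. The atoms C2, N4, N9, C3 and C7 form an open chain in the reactant and a five-membered ring in the product. The reactant carries a formal plus charge on N4 and a formal minus charge on N9, and the product carries no formal charges.

The step drawn here, read from left to right, is a 1,5-electrocyclisation of an N-vinyl nitrile imine.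

Two things have to be known before any number can be trusted. How high is the saddle point between these two minima? And how far does that number differ from one level of theory to another? The saddle point and the minima on both sides were optimised at B3LYP-D3(BJ)/def2-SVP, and every other level named here is a single point on those structures. Unless the sentence names something else, read every energy as electronic energy at B3LYP-D3(BJ)/def2-SVP in the gas phase and every barrier as measured from the reactant at its lowest located minimum.

In the calculation, the step has a 14.9 kcal/mol barrier above the reactant at its lowest located minimum, in electronic energy at B3LYP-D3(BJ)/def2-SVP in the gas phase. One reading alone leaves the second question open, so what do the other levels give? A change of method brings a 14.9 kcal/mol barrier above the reactant at its lowest located minimum, in electronic energy at M06-2X/6-31G(d)//B3LYP-D3(BJ)/def2-SVP in the gas phase. The next method gives a 15.4 kcal/mol barrier above the reactant at its lowest located minimum, in electronic energy at PBE0-D3(BJ)/def2-SVP//B3LYP-D3(BJ)/def2-SVP in the gas phase. Another yields a 14.6 kcal/mol barrier above the reactant at its lowest located minimum, in electronic energy at ωB97X-D/def2-SVP//B3LYP-D3(BJ)/def2-SVP in the gas phase. What happens when the method stays and the basis set alone changes? That pairing gives a 14.1 kcal/mol barrier above the reactant at its lowest located minimum, in electronic energy at ωB97X-D/def2-TZVP//B3LYP-D3(BJ)/def2-SVP in the gas phase.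

Now the far end of the step: what does each level say of the product? The optimisation's own method assigns a reaction energy of -43.9 kcal/mol between the reactant and the product, each at its lowest located minimum, in electronic energy at B3LYP-D3(BJ)/def2-SVP in the gas phase. The second level in the same order gives a reaction energy of -53.3 kcal/mol between the reactant and the product, each at its lowest located minimum, in electronic energy at M06-2X/6-31G(d)//B3LYP-D3(BJ)/def2-SVP in the gas phase. Then comes a reaction energy of -48.8 kcal/mol between the reactant and the product, each at its lowest located minimum, in electronic energy at PBE0-D3(BJ)/def2-SVP//B3LYP-D3(BJ)/def2-SVP in the gas phase. The fourth brings a reaction energy of -52.0 kcal/mol between the reactant and the product, each at its lowest located minimum, in electronic energy at ωB97X-D/def2-SVP//B3LYP-D3(BJ)/def2-SVP in the gas phase. The change of basis set gives a reaction energy of -51.2 kcal/mol between the reactant and the product, each at its lowest located minimum, in electronic energy at ωB97X-D/def2-TZVP//B3LYP-D3(BJ)/def2-SVP in the gas phase.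

One question remains, and it concerns the barriers alone. Set against the barrier from the optimisation's own method, how large is each shift? The levels come in the same order as before. To begin with, in electronic energy in the gas phase, the change from B3LYP-D3(BJ)/def2-SVP to M06-2X/6-31G(d)//B3LYP-D3(BJ)/def2-SVP moves the barrier, counted from the reactant at its lowest located minimum, by 0.0 kcal/mol: the two values count as about the same. For the next method, in electronic energy in the gas phase, the change from B3LYP-D3(BJ)/def2-SVP to PBE0-D3(BJ)/def2-SVP//B3LYP-D3(BJ)/def2-SVP moves the barrier, counted from the reactant at its lowest located minimum, by 0.5 kcal/mol: the two values count as about the same. For the one after it, in electronic energy in the gas phase, the change from B3LYP-D3(BJ)/def2-SVP to ωB97X-D/def2-SVP//B3LYP-D3(BJ)/def2-SVP moves the barrier, counted from the reactant at its lowest located minimum, by 0.3 kcal/mol: the two values count as about the same. And with the change of basis set, in electronic energy in the gas phase, the change from B3LYP-D3(BJ)/def2-SVP to ωB97X-D/def2-TZVP//B3LYP-D3(BJ)/def2-SVP moves the barrier, counted from the reactant at its lowest located minimum, by 0.8 kcal/mol: the two values count as about the same.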